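Start with the ring in `CC(N)[C:3]1(O)[O:9][NH:7]1`. C3, N7 and O9 make up a three-membered ring, so each of them is bonded to the other two. C3 is the busy atom. Besides its two ring bonds it carries a hydroxyl group and a side chain, a carbon that bears a methyl group and a free amino group. N7 keeps one hydrogen, and O9 has nothing on it but its two ring neighbours.

Now the product, `[H]/[O+]=[C:3](/[C@H](C)N)[NH:7][O-:9]`. The ring is gone. C3-O9 breaks, while O9 stays on N7 and is drawn with a negative formal charge. The hydroxyl oxygen on C3 is now drawn doubly bonded to that carbon, still holds its hydrogen and takes the positive formal charge. The side chain is untouched, and no hydrogen changes place. At the saddle point the reacting atoms form a ring of three atoms, the same C3, N7 and O9.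

For somebody who wants to use a number from such a calculation, the practical questions are plain. How high is the climb for opening this ring? How does the answer depend on the level chosen for the energy? And how do the two ends of the path compare in energy?

A word on conventions comes ahead of the numbers: what follows is electronic energy at B3LYP-D3(BJ)/def2-SVP in the gas phase wherever nothing else is named, with each barrier counted from the minimum at the reactant end of the path. All structures along the path were optimised there, and the other two levels are energy evaluations on those structures.

For the climb, with the saddle point and the minima on both sides kept as optimised at B3LYP-D3(BJ)/def2-SVP, the barrier in electronic energy above the minimum at the reactant end of the path in the gas phase comes to 38.1 kcal/mol at B3LYP-D3(BJ)/def2-SVP, 38.2 kcal/mol at B3LYP/def2-SVP and 39.0 kcal/mol at ωB97M-V/def2-TZVP.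

The reaction energies come next. At the geometry's own level the calculation gives a -9.4 kcal/mol reaction energy in electronic energy between the minima at the two ends of the path at B3LYP-D3(BJ)/def2-SVP in the gas phase. The second level gives a -9.5 kcal/mol reaction energy in electronic energy between the minima at the two ends of the path at B3LYP/def2-SVP//B3LYP-D3(BJ)/def2-SVP in the gas phase. The third gives a -4.5 kcal/mol reaction energy in electronic energy between the minima at the two ends of the path at ωB97M-V/def2-TZVP//B3LYP-D3(BJ)/def2-SVP in the gas phase.

That leaves the shifts in the barrier against the geometry's own level, taken in the same order. According to the calculation, going from B3LYP-D3(BJ)/def2-SVP to B3LYP/def2-SVP//B3LYP-D3(BJ)/def2-SVP, in electronic energy in the gas phase, moves the barrier, counted from the minimum at the reactant end of the path, by 0.1 kcal/mol, which counts as about the same. For the remaining level, going from B3LYP-D3(BJ)/def2-SVP to ωB97M-V/def2-TZVP//B3LYP-D3(BJ)/def2-SVP, in electronic energy in the gas phase, moves the barrier, counted from the minimum at the reactant end of the path, by 0.9 kcal/mol, which counts as about the same.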